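`Br[C:5]#[N+:4][O-:6].CCO[C:9]1=[CH:3]C(=O)CCC1`

Start with the ring in which the bonds change: at the saddle point there is a ring of five reacting atoms, C5, N4, O6, C9 and C3, and you can find each of them in the labelled step, `Br[C:5]#[N+:4][O-:6].CCO[C:9]1=[CH:3]C(=O)CCC1>>CCO[C@@:9]12CCCC(=O)[C@@H:3]1[C:5](Br)=[N:4][O:6]2`.

What do you see on the left? In the first molecule, C5 carries the bromine and is triply bonded to N4, which is positively charged, and O6 is the negatively charged end. In the second molecule, a six-membered ring, C9 carries the ethoxy group and a double bond to C3, and C3 stands next to the ketone carbon. What must happen to reach the right side? C5-C3 forms, and O6-C9 forms. C3-C9 drops to a single bond. C5-N4, drawn triple on the left, is drawn double on the right, with the bromine still on C5.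

The step drawn here, read from left to right, is a 1,3-dipolar cycloaddition of a nitrile oxide to an alkene.

Where do the structures come from? The saddle point and the minima on both sides were optimised at B3LYP-D3(BJ)/def2-SVP, and every other level you meet here is a single point on those geometries. Two questions are open. How high is the barrier, and how far does that number differ from level to level?

Now you need a convention: unless something else is named, an energy here is an electronic energy at B3LYP-D3(BJ)/def2-SVP in the gas phase and a barrier is counted from the separated molecules.

Take the shifts one at a time. What does the dispersion term do? At B3LYP-D3(BJ)/def2-SVP, in electronic energy, the D3(BJ) dispersion term lowers the barrier, counted from the separated molecules, by 9.2 kcal/mol. What about a new basis set, with the dispersion term kept? Going from B3LYP-D3(BJ)/def2-SVP to B3LYP-D3(BJ)/def2-TZVP//B3LYP-D3(BJ)/def2-SVP, in electronic energy in the gas phase, raises the barrier, counted from the separated molecules, by 2.6 kcal/mol. Now change the functional's name as well. Going from B3LYP-D3(BJ)/def2-SVP to PBE0-D3(BJ)/def2-TZVP//B3LYP-D3(BJ)/def2-SVP, in electronic energy in the gas phase, raises the barrier, counted from the separated molecules, by 3.8 kcal/mol. And the remaining level? Going from B3LYP-D3(BJ)/def2-SVP to ωB97X-D/def2-TZVP//B3LYP-D3(BJ)/def2-SVP, in electronic energy in the gas phase, raises the barrier, counted from the separated molecules, by 7.9 kcal/mol.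

So what are the barriers themselves? One set of structures, the saddle point and the minima on both sides as optimised at B3LYP-D3(BJ)/def2-SVP, gives a barrier in electronic energy above the separated molecules in the gas phase of 5.0 kcal/mol at B3LYP-D3(BJ)/def2-SVP, 14.2 kcal/mol at B3LYP/def2-SVP, 7.6 kcal/mol at B3LYP-D3(BJ)/def2-TZVP, 8.8 kcal/mol at PBE0-D3(BJ)/def2-TZVP and 12.9 kcal/mol at ωB97X-D/def2-TZVP.

Now turn to the far end of the path and ask the same of the reaction energies, taking the levels in the same order. You begin with a -43.3 kcal/mol reaction energy between the separate, relaxed molecules of the two sides, in electronic energy at B3LYP-D3(BJ)/def2-SVP in the gas phase. Take the dispersion term away and the calculation has a -34.2 kcal/mol reaction energy between the separate, relaxed molecules of the two sides, in electronic energy at B3LYP/def2-SVP//B3LYP-D3(BJ)/def2-SVP in the gas phase. Next comes a -39.0 kcal/mol reaction energy between the separate, relaxed molecules of the two sides, in electronic energy at B3LYP-D3(BJ)/def2-TZVP//B3LYP-D3(BJ)/def2-SVP in the gas phase. After that you meet a -46.2 kcal/mol reaction energy between the separate, relaxed molecules of the two sides, in electronic energy at PBE0-D3(BJ)/def2-TZVP//B3LYP-D3(BJ)/def2-SVP in the gas phase. The series closes with a -44.8 kcal/mol reaction energy between the separate, relaxed molecules of the two sides, in electronic energy at ωB97X-D/def2-TZVP//B3LYP-D3(BJ)/def2-SVP in the gas phase.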